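Bonds to make and break, by atom label, off this drawing: `[CH:5]#[N+:2][CH2-:6].CO/[CH:9]=[CH:7]/C=O>>CO[C@H:9]1[CH:5]=[N:2][CH2:6][C@@H:7]1C=O`. The step drawn here, read from left to right, is a 1,3-dipolar cycloaddition of a nitrile ylide to an alkene. C5-C9 and C6-C7 are the two new bonds, and no pair of atoms bonded on the left is separated on the right. The left side holds two molecules. The smaller is the ylide, a chain of three heavy atoms: C5 is a terminal carbon with one hydrogen, N2 carries the formal positive charge, and C6, a methylene end, carries the formal negative charge. The other is an alkene with a methoxy group on C9 and an aldehyde group on C7, drawn trans across the double bond. C5-C9 joins the ylide's terminal carbon to the methoxy-bearing carbon, and C6-C7 joins its methylene end to the aldehyde-bearing carbon. C9-C7 drops to a single bond. The right side is one molecule, a five-membered ring with one nitrogen and no formal charges. Its double bond lies between C5 and N2, which were triple-bonded on the left, and C9 and C7 are both drawn as stereocentres. For both reaction energies the reactant side's energy is taken off the product side's: a difference between the separate, relaxed molecules of the two sides; throughout this class two molecules become one; a single level serves throughout, B3LYP-D3(BJ)/def2-SVP in the gas phase, for geometries and harmonic frequencies too. The correction of this step is +5.3 kcal/mol: its reaction energy is -57.4 kcal/mol in electronic energy and -52.1 kcal/mol with zero-point energy. The correction is a change in zero-point energy, the energy that every vibration keeps even at absolute zero: where two molecules join, part of their translation and rotation turns into new vibrations, which add to the product side's zero-point energy. Across all classes, over 22,029 computed steps in which two molecules become one (none larger than 28 non-hydrogen atoms), the median of the corrections is +4.5 kcal/mol and four in five fall between +3.4 kcal/mol and +5.6 kcal/mol; for a step whose class is not counted, that gives: electronic reaction energy plus 4.5 kcal/mol, margin 1.1 kcal/mol. That margin comes from the classes counted, most of them cycloadditions, and holds less often outside them. In this one class 262 steps are counted: median correction +6.1 kcal/mol, four fifths of them between +5.6 kcal/mol and +6.6 kcal/mol; this step lies under that range. On a further step of the class the estimate of the reaction energy with zero-point energy is its electronic reaction energy plus 6.1 kcal/mol, give or take 0.5 kcal/mol, that range's farthest reach from its median; a margin here is on the correction alone, not on the reaction energy's own accuracy. For this step the coarser estimate is -52.9 kcal/mol, the computed value -52.1 kcal/mol: 0.8 kcal/mol away, inside the coarser rule's margin of 1.1 kcal/mol. The class's rule, worked likewise: -57.4 kcal/mol plus 6.1 kcal/mol gives -51.3 kcal/mol, 0.8 kcal/mol from the computed -52.1 kcal/mol, outside the class's margin of 0.5 kcal/mol; the two estimates are equally close. This step's electronic reaction energy is better taken from ωB97M-V/def2-TZVP, which on the same geometries gives -65.3 kcal/mol.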